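`FC(F)(F)c1cccc(/[CH:6]=[CH:5]\[CH2:8][O:3][C:4]#[N:1])c1>>FC(F)(F)c1cccc([C@@H:6]([N:1]=[C:4]=[O:3])[CH:5]=[CH2:8])c1`

`CC(C)O/[CH:6]=[CH:5]\[CH2:8][O:3][C:4]#[N:1]>>CC(C)O[C@@H:6]([CH:5]=[CH2:8])[N:1]=[C:4]=[O:3]`

Read from left to right, both reactions drawn here are of one class: each is a [3,3]-sigmatropic rearrangement of an allylic cyanate or thiocyanate to an isocyanate or isothiocyanate.

What stays the same in both reactions is the working part of the molecule. In the 3-(trifluoromethyl)phenyl member and the isopropoxy member alike, C6 and C5 are joined by a double bond, C5 carries the methylene carbon C8, and C8 holds the cyanate group: O3 is bonded to C8 and to C4, and C4 is triple-bonded to N1. The same bonds change in both reactions. N1-C6 forms and O3-C8 breaks, so the group leaves C8 through its oxygen and ends up on C6 through its nitrogen. In the same step, C8-C5 rises to a double bond, C5-C6 drops to a single bond, C4-O3 rises to a double bond, and N1-C4 goes from a triple to a double bond. At the transition state, the reacting atoms form a ring of six atoms.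

One group differs, and it sits on C6 itself, the atom that takes on the new bond to N1. In the 3-(trifluoromethyl)phenyl member, C6 carries a benzene ring with a trifluoromethyl group at the meta position. In the isopropoxy member, C6 carries the oxygen of an isopropoxy group. Each product is an isocyanate: C6 bears the changed group, a hydrogen, N1 and a vinyl group made up of C5 and C8.

Electronic energy and the gas phase hold for every barrier here; the zero of both barriers is the reactant at its lowest located minimum; no structure is optimised anew for either level: the geometries are those of B3LYP-D3(BJ)/def2-SVP; gaps of 1.0 kcal/mol or less are left uncalled.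

At B3LYP-D3(BJ)/def2-SVP, the 3-(trifluoromethyl)phenyl member has a barrier of 14.4 kcal/mol and the isopropoxy member one of 9.3 kcal/mol; the isopropoxy member's is the lower by 5.1 kcal/mol.

At B3LYP-D3(BJ)/def2-TZVP one finds a barrier of 11.8 kcal/mol for the 3-(trifluoromethyl)phenyl member and of 6.8 kcal/mol for the isopropoxy member; the gap is 5.0 kcal/mol, and the lower barrier is the isopropoxy member's.

With the change of level the 3-(trifluoromethyl)phenyl member's barrier moves by -2.6 kcal/mol and the isopropoxy member's by -2.5 kcal/mol; with its sign, as the isopropoxy member's barrier less the 3-(trifluoromethyl)phenyl member's, the gap reads -5.1 kcal/mol and then -5.0 kcal/mol: a move of 0.1 kcal/mol.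

Taking the counted pairs of the class together, 206 pairs of 148 reactions, the median size of a barrier's move is 2.0 kcal/mol, that of a gap's move 0.4 kcal/mol; 0.7 kcal/mol or less holds for eight of ten gaps; among the 141 pairs with a called gap at B3LYP-D3(BJ)/def2-SVP the order is the same at B3LYP-D3(BJ)/def2-TZVP for 134, the other way round for none and too close to call for 7; the count holds this pair too.

Where a further pair of the class comes in, the gap at B3LYP-D3(BJ)/def2-SVP stands for the gap at B3LYP-D3(BJ)/def2-TZVP, give or take 0.7 kcal/mol in eight cases of ten; a barrier by itself moves by 2.0 kcal/mol in the median, at least twice as far as a gap (0.4 kcal/mol); these numbers leave aside how near either level comes to the truth.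

This pair's own move of the gap, 0.1 kcal/mol, lies within the 0.7 kcal/mol of eight in ten; the order of the two holds, with the isopropoxy member the lower at B3LYP-D3(BJ)/def2-SVP as at B3LYP-D3(BJ)/def2-TZVP.

How often such an estimate holds was counted on some computed cases of the class; for further cases it may hold less often.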